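Question: when `Cl[C:8]#[N+:6][O-:1]` adds across the ring double bond of `C[C:9]1=[CH:3]CCC1=O`, which way round does it lie, and how do the two barriers stand to each other?

Start with the groups on the reacting atoms. In the three-atom partner, C8 carries a chlorine and is joined to N6, which is joined to O1; N6 is drawn with a positive formal charge and O1 with a negative one. In the other partner, a ring of five carbon atoms holds a carbonyl group and the double bond C3-C9. C9 stands next to the carbonyl carbon and carries a methyl group. C3 carries a hydrogen and is joined to a methylene group of the ring.

The fork lies in which end of the three-atom partner meets which ring carbon. On path 2, C8-C3 forms and O1-C9 forms, giving `C[C@@:9]12[O:1][N:6]=[C:8](Cl)[C@@H:3]1CCC2=O`, where the oxygen sits on the methyl-bearing carbon. On path 1, C8-C9 forms and O1-C3 forms, giving `C[C@]12C(=O)CC[C@H]1ON=C2Cl`, where the chlorine-bearing carbon sits on the methyl-bearing carbon. On either path the reacting atoms form a ring of five atoms at the transition state, and both products are bicyclic.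

What would one expect from the structures alone? The forecaster reasoned that the carbonyl group would deplete C3 of electron density, and that this alone would send O1 toward C3. The forecaster argued that joining C8 to C9 would be awkward, since both carbons already bear substituents and the methyl group would block the approach. It reasoned further that the chlorine would make C8 electrophilic, so that C8 would seek the more open C3, which it mistook for the richer carbon; as the enone's β carbon, C3 is in fact the electron-poor end of the double bond. The forecaster judged that an oxygen would be tolerated on the fully substituted C9. The forecaster expected that path 2 would have the lower barrier.

Now follow each path to its saddle point, beginning with geometry. The optimised structure has 2.24 Å for C8-C3 and 2.52 Å for O1-C9 at the transition state of path 2. For the other orientation the distances are 2.28 Å for C8-C9 and 2.31 Å for O1-C3 at the transition state of path 1.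

How far have the new bonds come at these points? As a convention, bond orders are Wiberg bond orders in the IAO basis, at B3LYP-D3(BJ)/def2-SVP. By that count, C8-C3 has made 26% of its change in bond order at the transition state of path 2, and O1-C9 has made 15% of its change in bond order. Turning to the other orientation, C8-C9 has made 24% of its change in bond order at the transition state of path 1, and O1-C3 has made 24% of its change in bond order. As for the place of the saddle points along the way, the transition state is early in both paths.

Next the energies, for which energies are given in electronic energy at ωB97M-V/def2-TZVP//B3LYP-D3(BJ)/def2-SVP in the gas phase, unless something else is named, and a barrier is counted from the separated molecules. On the barriers: the blind forecast that path 2 would have the lower barrier does not hold: the barrier in electronic energy above the separated molecules at ωB97M-V/def2-TZVP//B3LYP-D3(BJ)/def2-SVP in the gas phase on path 1, 8.8 kcal/mol, and that on path 2, 9.7 kcal/mol, are about the same. For the gap itself, the barrier in electronic energy above the separated molecules at ωB97M-V/def2-TZVP//B3LYP-D3(BJ)/def2-SVP in the gas phase of path 2 and that of path 1 lie 0.9 kcal/mol apart, which counts as about the same.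

What does the geometry's own level show for the same two saddle points? There, the barrier in electronic energy above the separated molecules at B3LYP-D3(BJ)/def2-SVP in the gas phase on path 1, 3.7 kcal/mol, and that on path 2, 3.9 kcal/mol, are about the same.

The products remain to be set side by side. In the calculation, the reaction energy in electronic energy between the separate, relaxed molecules of the two sides at ωB97M-V/def2-TZVP//B3LYP-D3(BJ)/def2-SVP in the gas phase on path 1, -55.4 kcal/mol, and that on path 2, -55.1 kcal/mol, are about the same.

The answer to the question as posed is then short: path 1 and path 2 lie too close to name a winner.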